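I start with what is drawn. The reactant is `C1=N[C:9]23[O:3][C:7]12[NH:5]3`. C9 and C7 are bonded to each other. O3 bridges them, and N5 bridges them too. So two three-membered rings share the C9-C7 edge: one holds the oxygen, one holds the nitrogen. N5 carries a hydrogen. C9 is also bonded to the ring nitrogen of the imine unit, and C7 to the imine carbon. That closes a four-membered ring on the same edge.

Now the product, `[H]/[N:5]=[C:7]1/C=N[C-:9]=[O+:3]1`. I compare atom by atom. C9-C7 breaks. C9-N5 breaks. N5 stays on C7 alone, keeps its hydrogen, and C7-N5 rises to a double bond. O3 stays between C9 and C7, and C9-O3 rises to a double bond. C9 is drawn with a negative formal charge, O3 with a positive one. With the shared edge gone, one five-membered ring remains, and the imine nitrogen N5 hangs outside it on C7.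

At the saddle point the reacting atoms form a ring of three atoms. The saddle point and the minima on both sides were optimised at B3LYP-D3(BJ)/def2-SVP. The other levels are single points on those geometries.

What is open? How high is the barrier for opening this cage? How much does that number move when the level changes? What does the dispersion term do to it?

I need a convention before any energy: unless something else is named, an energy here is an electronic energy at B3LYP-D3(BJ)/def2-SVP in the gas phase, and a barrier is counted from the minimum at the reactant end of the path.

The barrier comes next, and I take the levels by name, functional after functional. The calculation gives this much: on the geometries optimised at B3LYP-D3(BJ)/def2-SVP, the saddle point's and those of the minima on both sides, the barrier in electronic energy above the minimum at the reactant end of the path in the gas phase comes to 7.9 kcal/mol at B3LYP/def2-SVP, 7.4 kcal/mol at ωB97M-V/def2-TZVP and 7.8 kcal/mol at B3LYP-D3(BJ)/def2-SVP.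

Then the reaction energies. For the plain functional the calculation gives a reaction energy of -64.8 kcal/mol in electronic energy between the minima at the two ends of the path at B3LYP/def2-SVP//B3LYP-D3(BJ)/def2-SVP in the gas phase. For the geometry's own level it gives a reaction energy of -65.5 kcal/mol in electronic energy between the minima at the two ends of the path at B3LYP-D3(BJ)/def2-SVP in the gas phase. For the third level it gives a reaction energy of -61.7 kcal/mol in electronic energy between the minima at the two ends of the path at ωB97M-V/def2-TZVP//B3LYP-D3(BJ)/def2-SVP in the gas phase.

Now the shifts against the geometry's own level. As for the dispersion term, at B3LYP-D3(BJ)/def2-SVP, in electronic energy, the D3(BJ) dispersion term moves the barrier, counted from the minimum at the reactant end of the path, by 0.1 kcal/mol, which counts as about the same. As for the change of functional and basis set, going from B3LYP-D3(BJ)/def2-SVP to ωB97M-V/def2-TZVP//B3LYP-D3(BJ)/def2-SVP, in electronic energy in the gas phase, moves the barrier, counted from the minimum at the reactant end of the path, by 0.4 kcal/mol, which counts as about the same.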